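At first sight of the structures, the forecaster thought of a retro-cheletropic loss of sulfur dioxide from a five-membered ring. The reactant `O=[S:2]1(=O)[CH2:1][CH:6]=[CH:8][C@@H:7]1OC(F)(F)F` is that ring: S2 carries two oxygens and is bonded to C1 and C7, C1 is a methylene carbon joined to C6, C6 and C8 share the ring's double bond, and C7 bears the trifluoromethoxy group. C1 carries two hydrogens, while C6, C8 and C7 carry one each. The products are sulfur dioxide, `O=[S:2]=O`, and the open chain `[CH2:1]=[CH:6]/[CH:8]=[CH:7]\OC(F)(F)F`, a diene with the trifluoromethoxy group on its terminal carbon C7. Two bonds break, C1-S2 and C7-S2. C1-C6 rises to a double bond, C8-C7 rises to a double bond as well, and C6-C8 drops to a single bond. Sulfur leaves with both its oxygens, so the organic product keeps the four carbons C1, C6, C8 and C7 as a chain, and the three fluorines stay on the carbon attached to the oxygen on C7.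

The forecaster argued that stretching two strong carbon-sulfur bonds at once should make the step slow, while the new conjugated diene should offset some of that work. It reasoned that the unsubstituted ring would set the scale of the barrier and that the substituted ring should sit near it. The trifluoromethoxy group on C7 was thought to be the deciding perturbation. The forecaster reasoned that the oxygen lone pair could donate into the orbital developing on C7 as C7-S2 stretched. That donation should stretch C7-S2 beyond C1-S2 at the transition state. The trifluoromethyl group on that oxygen was thought to damp the donation, so the forecaster concluded that the effect would be moderate and the barrier only slightly lowered. The forecaster expected a transition state neither early nor late, one that would be central along the path.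

Geometry comes first, energies at the end. In the reactant ring the calculation has C1-S2 at 1.84 Å at the reactant end of the path and C7-S2 at 1.88 Å. Moving to the saddle point, the optimised structure has C1-S2 at 2.18 Å at the transition state, and the forecast of 2.25 Å for C1-S2 was 0.07 Å too long, which counts as a hit. Its partner on the other side of sulfur appears as C7-S2 at 2.41 Å; the forecast of 2.50 Å for C7-S2 was 0.09 Å too long, which counts as a hit. Along the path the bonds change in one stage.

The bond orders are of Wiberg's kind, in the IAO basis and the charges are IAO charges, at B3LYP-D3(BJ)/def2-SVP. How far have the bonds come at the saddle point? The two breaking bonds stand with C1-S2 with a bond order of 0.43 at the transition state and C7-S2 with a bond order of 0.30. Within the carbon frame the structure has C1-C6 with a bond order of 1.30, C8-C7 with a bond order of 1.32 and C6-C8 with a bond order of 1.54. C1-S2 has made 44% of its change in bond order, and C7-S2 has made 57% of its change in bond order. On average the two breaking bonds stand at 50% of their change in bond order, with a synchronicity of 0.87 at the transition state. As to where the saddle point lies along the path, the blind forecast that the transition state would be central holds: the transition state is central.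

Charges come next. Sulfur starts with a charge of 1.88 e on S2 at the reactant end of the path and arrives at a charge of 1.53 e on S2 at the transition state. The pair for the carbon bearing the trifluoromethoxy group is a charge of -0.10 e on C7 at the reactant end of the path and a charge of 0.00 e on C7 at the transition state. For the methylene end, the pair is a charge of -0.44 e on C1 at the reactant end of the path and a charge of -0.36 e on C1 at the transition state.

The energies remain. Energies are given in free energy (low modes after Grimme, 1 M) at ωB97M-V/def2-TZVP//B3LYP-D3(BJ)/def2-SVP in the gas phase, unless something else is named, and a barrier is counted from the minimum at the reactant end of the path. The step as a whole has a reaction energy in free energy (low modes after Grimme, 1 M) between the minima at the two ends of the path at ωB97M-V/def2-TZVP//B3LYP-D3(BJ)/def2-SVP in the gas phase that comes to 3.4 kcal/mol. Continuum models of the surroundings are the next question. Going from the gas phase to a conductor-like polarizable continuum model of acetonitrile at B3LYP-D3(BJ)/def2-SVP, in electronic energy, raises the barrier, counted from the reactant at its lowest located minimum, by 1.6 kcal/mol. Going from the gas phase to a conductor-like polarizable continuum model of toluene at B3LYP-D3(BJ)/def2-SVP, in electronic energy, moves the barrier, counted from the reactant at its lowest located minimum, by 0.9 kcal/mol, which counts as about the same. How high is the climb to the saddle point? Keeping the structures of the saddle point and of the minima on both sides as B3LYP-D3(BJ)/def2-SVP gave them, the barrier in free energy (low modes after Grimme, 1 M) above the minimum at the reactant end of the path in the gas phase is 16.2 kcal/mol at B3LYP-D3(BJ)/def2-SVP, 22.2 kcal/mol at B3LYP-D3(BJ)/def2-TZVP, 28.6 kcal/mol at PBE0-D3(BJ)/def2-TZVP, 26.2 kcal/mol at ωB97X-D/6-311+G(d,p) and 30.4 kcal/mol at ωB97M-V/def2-TZVP. The blind forecast of 32.0 kcal/mol for the barrier in free energy (low modes after Grimme, 1 M) above the minimum at the reactant end of the path at ωB97M-V/def2-TZVP//B3LYP-D3(BJ)/def2-SVP in the gas phase was 1.6 kcal/mol too high, which counts as a hit.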